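The forecaster thought of one cyclic motion on seeing `CC(C)OC[C:9]#[CH:6].C[S:5][OH:1]>>CC(C)OC/[CH:9]=[CH:6]/[S@@:5](C)=[O:1]`. As drawn, from left to right, this step is a syn addition of a sulfenic acid to an alkyne over five centres, giving the vinyl sulfoxide. Partner A is `[CH:6]#[C:9]COC(C)C`, which bears C6 and C9, and partner B is `C[S:5][OH:1]`, which bears O1, S5 and H1.

My own reading of the drawing, for later. C6 is the terminal alkyne carbon and carries one hydrogen. C9 is the internal alkyne carbon and carries the methylene group that leads on to the ether oxygen and the isopropyl group. S5 carries a methyl group and O1, and O1 carries H1. Two bonds form and one breaks: C6-S5 forms, C9-H1 forms, O1-H1 breaks. C9-C6 is drawn triple on the left and double on the right. The sulfur-oxygen link is drawn single on the left and double on the right. H1 has to travel from O1 to C9, and S5 has to end up on C6.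

The forecaster reasoned that the triple bond would have to be bent and O1-H1 weakened in one motion. It expected the barrier to come from that motion, and it guessed a figure above the complex of the two partners. For the saddle point the forecaster pictured C6-S5 as partly formed, and it guessed a value for that distance. The forecaster pictured H1 in transit between O1 and C9, and it guessed a value for C9-H1. The forecaster concluded from these two pictures that the transition state would stand in the middle of the path, near neither end.

Now the calculation. What follows is electronic energy with zero-point energy at ωB97M-V/def2-TZVP on geometries from B3LYP-D3(BJ)/def2-SVP in the gas phase wherever nothing else is named, with each barrier counted from the complex of the two partners. By bond order is meant the Wiberg bond order in the IAO basis, by charge the IAO charge, at B3LYP-D3(BJ)/def2-SVP.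

What do the free partners look like before they meet? Partner A, on its own, shows the HOMO of partner A at -7.2 eV at B3LYP-D3(BJ)/def2-SVP and the LUMO of partner A at 0.6 eV at B3LYP-D3(BJ)/def2-SVP. Partner B, on its own, shows the HOMO of partner B at -6.1 eV at B3LYP-D3(BJ)/def2-SVP and the LUMO of partner B at -0.1 eV at B3LYP-D3(BJ)/def2-SVP. Pairing these across the two molecules gives two gaps to set side by side: the gap from the HOMO of partner B to the LUMO of partner A at B3LYP-D3(BJ)/def2-SVP, 6.7 eV, is smaller than the gap from the HOMO of partner A to the LUMO of partner B at B3LYP-D3(BJ)/def2-SVP, 7.2 eV. Then the charge at the saddle point: partner B has given up 0.20 e of charge at the transition state, and partner A has taken up 0.20 e of charge at the transition state.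

On to the energies. The ends of the path come first, with a reaction energy of -20.8 kcal/mol in electronic energy with zero-point energy between the minima at the two ends of the path at ωB97M-V/def2-TZVP//B3LYP-D3(BJ)/def2-SVP in the gas phase. How high is the climb, and what goes into it? Each partner has to be deformed to its shape at the saddle point, and the bill for that is split like this: the electronic distortion energy of partner A at B3LYP-D3(BJ)/def2-SVP in the gas phase, 18.2 kcal/mol, and that of partner B, 18.8 kcal/mol, are about the same. The attraction between the deformed partners comes in on the other side of the ledger: the 18.2 kcal/mol of electronic energy to distort partner A, the 18.8 kcal/mol of electronic energy to distort partner B and the electronic interaction energy of -29.5 kcal/mol between them add up to the barrier of 7.5 kcal/mol in electronic energy above the separated molecules at B3LYP-D3(BJ)/def2-SVP in the gas phase. The barrier that counts for these notes is a different quantity, and the calculation arrives at a barrier of 19.4 kcal/mol in electronic energy with zero-point energy above the complex of the two partners at ωB97M-V/def2-TZVP//B3LYP-D3(BJ)/def2-SVP in the gas phase. The blind forecast of 20.0 kcal/mol for the barrier in electronic energy with zero-point energy above the complex of the two partners at ωB97M-V/def2-TZVP//B3LYP-D3(BJ)/def2-SVP in the gas phase came out 0.6 kcal/mol too high, which counts as a hit.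

Next, the geometry of the saddle point, one bond at a time. Sulfur and the terminal carbon are the pair to look at, and the optimised structure has a C6-S5 distance of 2.31 Å at the transition state. The forecast of 2.45 Å for C6-S5 came out 0.14 Å too long, which counts as a hit. The same bond ends up with a C6-S5 distance of 1.81 Å at the product end of the path. Then the hydrogen on its way to the internal carbon, where the structure has a C9-H1 distance of 1.45 Å at the transition state. The forecast of 1.55 Å for C9-H1 came out 0.10 Å too long, which counts as a hit. The same bond ends up with a C9-H1 distance of 1.10 Å at the product end of the path. The bond that H1 leaves begins with an O1-H1 distance of 0.98 Å at the reactant end of the path and stands at an O1-H1 distance of 1.16 Å at the transition state.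

How far has each bond come? In bond orders the saddle point carries a C6-S5 bond order of 0.43, a C9-H1 bond order of 0.34 and an O1-H1 bond order of 0.53. Between the two alkyne carbons stands a C9-C6 bond order of 2.33. Measured against the ends of the path, C6-S5 has covered 49% of the way to its product bond order. For the hydrogen's new bond, C9-H1 has covered 38% of the way to its product bond order. For the bond it leaves, O1-H1 has covered 33% of the way to its product bond order. Over all three, the three forming and breaking bonds have made 40% of their change in bond order on average. The blind forecast that the transition state would be central does not hold: the transition state is early.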